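`c1cc[c:6]([O:7][C:3](c2ccncc2)=[S:9])cc1`

Exam question: which bonds change between which atoms in the step below, and what barrier does the step have?

The structures as drawn put a phenyl ring on O7 and a pyridine ring on C3, and the reaction is written as `c1cc[c:6]([O:7][C:3](c2ccncc2)=[S:9])cc1>>c1cc[c:6]([S:9][C:3](c2ccncc2)=[O:7])cc1`. The step drawn here, read from left to right, is a 1,3 shift of an aryl group from oxygen to sulfur in O-aryl thiono compounds.

In the reactant, C3 is a thiocarbonyl carbon: it carries S9 by a double bond, O7 by a single bond, and the pyridine ring through the ring carbon opposite the ring nitrogen. O7 bridges two carbons, C3 and C6. C6 is the phenyl carbon that bears O7; it carries no hydrogen, and its other two neighbours are unlabelled ring carbons. S9 is a terminal atom bound to C3 alone. Neither structure carries a formal charge.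

The reacting atoms make up the chain C6, O7, C3, S9, and its two ends are three bonds apart in the reactant. The new bond joins those ends: C6-S9 forms, and C6-O7 breaks. At the centre of the chain, O7-C3 rises to a double bond and C3-S9 drops to a single bond. The product is new in its carbonyl group and in its sulfur bridge: O7 is now a terminal atom on C3, S9 links C3 to C6, and C6 bears S9.

The two barriers told here count from the reactant at its lowest located minimum; in this class one molecule passes through the saddle point; all at B3LYP-D3(BJ)/def2-SVP, geometries and harmonic frequencies too, as an ideal gas at 298.15 K and 1 atm. To the electronic barrier are added the changes in zero-point energy and thermal enthalpy and the entropy term, which is minus the temperature times the change in entropy. In free energy the barrier of this step reads 41.7 kcal/mol, in electronic energy 42.6 kcal/mol: they differ by the correction, -0.9 kcal/mol. -1.1 kcal/mol is the median correction over 253 of the class's steps, and -1.8 kcal/mol to -0.4 kcal/mol holds four in five of them; the step told here lies inside that range. For a further step of the class: its electronic barrier less 1.1 kcal/mol, margin 0.7 kcal/mol: enough in at least four of five counted steps. For this step the median correction gives 41.5 kcal/mol, the computed barrier 41.7 kcal/mol: a gap of 0.2 kcal/mol, inside the margin.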